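Let me look at the drawing. The 3-fluorophenyl reaction as drawn: `FC(F)[CH2:3][OH:2].Fc1cccc([CH:5]=[O:6])c1>>FC(F)[CH:3]=[O:2].Fc1cccc([CH2:5][OH:6])c1`. C3 carries a difluoromethyl group, H3 and O2. O2 carries H2. C5 is the aldehyde carbon, double-bonded to O6. H3 must move from C3 to C5. H2 must move from O2 to O6.

The alcohol `[OH:2][CH2:3]C(F)F` stays the same in both reactions. The aldehyde is what changes. In the 3-fluorophenyl member the ring stands directly on C5. The other aldehyde is `COC([CH:5]=[O:6])OC`. There a dimethoxymethyl group stands on C5. The change sits on an atom that gains a bond: H3-C5 forms there.

What would one expect from these structures? The forecaster reasoned that the ring would stabilize the aldehyde by conjugation. It expected that conjugation to be partly lost on the way to the transition state. It thought the fluorine would withdraw by induction but would not make up for that loss. The forecaster expected the two alkoxy oxygens to pull electron density from C5. It reasoned that this aliphatic aldehyde would have no conjugation to give up. It expected this reduction to be more downhill than that of the aryl aldehyde, pulling the barrier down. The forecaster concluded that the dimethoxymethyl member would have the lower barrier. It guessed how wide the gap would be.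

The setting, unless another is named: electronic energy, ωB97M-V/def2-TZVP//B3LYP-D3(BJ)/def2-SVP, the gas phase, with a barrier measured from the separated molecules. The blind forecast that the dimethoxymethyl member would have the lower barrier holds: the barrier in electronic energy above the separated molecules at ωB97M-V/def2-TZVP//B3LYP-D3(BJ)/def2-SVP in the gas phase for the dimethoxymethyl member, 29.2 kcal/mol, is lower than that for the 3-fluorophenyl member, 34.2 kcal/mol. On the width of the gap, the blind forecast of 2.5 kcal/mol for the gap by which the dimethoxymethyl member would lie below the other, both barriers taken in electronic energy above the separated molecules at ωB97M-V/def2-TZVP//B3LYP-D3(BJ)/def2-SVP in the gas phase, came out 2.5 kcal/mol too small. Going from the ring to the dimethoxymethyl group on C5, the barrier in electronic energy above the separated molecules at ωB97M-V/def2-TZVP//B3LYP-D3(BJ)/def2-SVP in the gas phase of the dimethoxymethyl member lies 5.0 kcal/mol below that of the 3-fluorophenyl member.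

Now I look at each transition state. Bond orders are Wiberg bond orders in the IAO basis and charges are IAO charges, at B3LYP-D3(BJ)/def2-SVP. The group sits on C5. I take the bond at that carbon, H3-C5, and with it H3-C3. The two members are about the same in the share of its change in bond order that H3-C5 has made, the share of its change in bond order that H3-C3 has made, the charge on H3, the charge on C3, the charge on O2, the charge on H2, the charge on C5 and the charge on O6, all at the transition state. At the transition state of the 3-fluorophenyl member, H3-C3 and H3-C5 are about equally far along, and at the transition state of the dimethoxymethyl member, H3-C3 and H3-C5 are about equally far along.

That leaves H2. I take H2-O6 now. The share of its change in bond order that H2-O6 has made at the transition state of the dimethoxymethyl member, 53%, is smaller than that at the transition state of the 3-fluorophenyl member, 60%. Then O2-H2. The share of its change in bond order that O2-H2 has made at the transition state of the 3-fluorophenyl member, 60%, is larger than that at the transition state of the dimethoxymethyl member, 52%. Within each member I compare this pair. H2-O6 and O2-H2 are about equally far along at the transition state of the 3-fluorophenyl member, and at the transition state of the dimethoxymethyl member, H2-O6 and O2-H2 are about equally far along. Across the two pairs, at the transition state of the dimethoxymethyl member, O2-H2 and H3-C3 are about equally far along.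

Where does the saddle point sit on the path? The transition state is central in both members. Where does the step end? The reaction energy in electronic energy between the separate, relaxed molecules of the two sides at ωB97M-V/def2-TZVP//B3LYP-D3(BJ)/def2-SVP in the gas phase for the 3-fluorophenyl member, 10.7 kcal/mol, is higher than that for the dimethoxymethyl member, 2.6 kcal/mol.

One pair of barriers remains. The barrier in electronic energy above the separated molecules at B3LYP-D3(BJ)/def2-SVP in the gas phase for the dimethoxymethyl member, 19.2 kcal/mol, is lower than that for the 3-fluorophenyl member, 25.5 kcal/mol.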